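`CO[C:4]([O:2][C@H:1](c1ccccc1F)[CH:9]=[CH2:6])=[CH2:8]`

Let us start with what hangs on the reacting atoms. C4 carries a methoxy group and O2, and it holds the methylene end C8 by a double bond. O2 leads to C1, which bears a phenyl ring with a fluorine beside the point of attachment. Next to C1 stands C9, doubly bonded to the methylene end C6. We write the step on the board as `CO[C:4]([O:2][C@H:1](c1ccccc1F)[CH:9]=[CH2:6])=[CH2:8]>>CO[C:4](=[O:2])[CH2:8][CH2:6]/[CH:9]=[CH:1]\c1ccccc1F`.

As drawn, from left to right, this step is a Claisen-type [3,3]-sigmatropic rearrangement of an allyl vinyl or allyl aryl ether, sulfide or amine.

C8-C6 forms and O2-C1 breaks. C4-O2 rises to a double bond, and so does C1-C9, while C8-C4 and C9-C6 each drop to a single bond. The reacting atoms form a ring of six atoms, a chair.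

What should this cost? The forecaster reasoned that the methoxy group would make C8 a readier attacker of C6. It reasoned that the same group should ease the growth of the carbonyl at C4. The forecaster thought that the aryl group on C1 would ease the loosening of O2-C1. The fluorine should change little. The forecaster expected the cis alkene to raise the barrier slightly.

For the reaction energy, the forecaster reasoned that a new carbonyl and an ester conjugation would make the step strongly downhill. Conjugation of the new alkene with the phenyl ring should add to that gain. The cis geometry should give part of it back.

Now we ask how high the climb is. What follows is electronic energy at ωB97M-V/def2-TZVP on geometries from B3LYP-D3(BJ)/def2-SVP in the gas phase, with each barrier counted from the reactant at its lowest located minimum, wherever nothing else is named. The calculation gives a barrier of 26.5 kcal/mol at ωB97M-V/def2-TZVP//B3LYP-D3(BJ)/def2-SVP in the gas phase, in electronic energy, above the reactant at its lowest located minimum. The blind forecast of 24.0 kcal/mol for the barrier in electronic energy above the reactant at its lowest located minimum at ωB97M-V/def2-TZVP//B3LYP-D3(BJ)/def2-SVP in the gas phase proved 2.5 kcal/mol too low.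

Let us walk through the kinds of energy. With zero-point energy we have a barrier of 25.4 kcal/mol at ωB97M-V/def2-TZVP//B3LYP-D3(BJ)/def2-SVP in the gas phase, in electronic energy with zero-point energy, above the reactant at its lowest located minimum. Enthalpy comes next, with a barrier of 25.1 kcal/mol at ωB97M-V/def2-TZVP//B3LYP-D3(BJ)/def2-SVP in the gas phase, in enthalpy, above the reactant at its lowest located minimum. In free energy the calculation places a barrier of 26.7 kcal/mol at ωB97M-V/def2-TZVP//B3LYP-D3(BJ)/def2-SVP in the gas phase, in free energy (harmonic, 1 atm), above the reactant at its lowest located minimum. Handling the low modes after Grimme gives a barrier of 26.0 kcal/mol at ωB97M-V/def2-TZVP//B3LYP-D3(BJ)/def2-SVP in the gas phase, in free energy (low modes after Grimme, 1 atm), above the reactant at its lowest located minimum.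

The standard state of a free energy is the reference pressure or concentration to which every species is referred, for a dissolved species a fixed concentration. On that footing we write a barrier of 26.7 kcal/mol at ωB97M-V/def2-TZVP//B3LYP-D3(BJ)/def2-SVP in the gas phase, in free energy (harmonic, 1 M), above the reactant at its lowest located minimum. The low-mode treatment then has a barrier of 26.0 kcal/mol at ωB97M-V/def2-TZVP//B3LYP-D3(BJ)/def2-SVP in the gas phase, in free energy (low modes after Grimme, 1 M), above the reactant at its lowest located minimum.

From where do we count? The minimum at the reactant end of the path is a starting point of its own. Back in electronic energy, from there we find a barrier of 17.4 kcal/mol at ωB97M-V/def2-TZVP//B3LYP-D3(BJ)/def2-SVP in the gas phase, in electronic energy, above the minimum at the reactant end of the path.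

Where does the step lead? The step has a -46.6 kcal/mol reaction energy at B3LYP-D3(BJ)/def2-SVP in the gas phase, in electronic energy, between the minima at the two ends of the path. The step shows a -46.3 kcal/mol reaction energy at ωB97M-V/def2-TZVP//B3LYP-D3(BJ)/def2-SVP in the gas phase, in electronic energy, between the minima at the two ends of the path. The calculation also finds a -37.2 kcal/mol reaction energy at ωB97M-V/def2-TZVP//B3LYP-D3(BJ)/def2-SVP in the gas phase, in electronic energy, between the reactant and the product, each at its lowest located minimum. The blind forecast of -22.0 kcal/mol for the reaction energy in electronic energy between the reactant and the product, each at its lowest located minimum at ωB97M-V/def2-TZVP//B3LYP-D3(BJ)/def2-SVP in the gas phase proved 15.2 kcal/mol too high.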